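Good morning, everyone; take the reaction as drawn: `c1ccc([C@H:8]2[CH:7]=[CH:2][O:3]2)nc1>>c1ccc(/[CH:8]=[CH:7]/[CH:2]=[O:3])nc1`. Start with what sits on the reacting atoms. C8 carries one hydrogen and the pyridine ring, attached through the ring carbon next to the nitrogen. O3 bridges C8 and C2. C2 and C7 each carry one hydrogen, and they share the double bond of the reactant. The reactant's ring has four members, one of them oxygen. On the right you see an open chain, with the pyridine ring still on C8 and an aldehyde end at C2.

Now read off the bonds. O3-C8 breaks. C2-C7 drops to a single bond, C7-C8 rises to a double bond, and O3-C2 rises to a double bond. As drawn, from left to right, this step is a four-electron ring opening of a 2H-oxete.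

So how high is the barrier of this step? And is "the barrier" one number, or several? To fix terms, the level is ωB97M-V/def2-TZVP//B3LYP-D3(BJ)/def2-SVP in the gas phase, the energies are given in electronic energy and a barrier is counted from the reactant at its lowest located minimum, unless something else is named. The step then has a barrier of 23.7 kcal/mol at ωB97M-V/def2-TZVP//B3LYP-D3(BJ)/def2-SVP in the gas phase, in electronic energy, above the reactant at its lowest located minimum.

What happens when you leave the bare electronic energy behind? Zero-point energy is the vibrational energy that a molecule keeps even in its lowest vibrational state. Include it, and the step shows a barrier of 22.3 kcal/mol at ωB97M-V/def2-TZVP//B3LYP-D3(BJ)/def2-SVP in the gas phase, in electronic energy with zero-point energy, above the reactant at its lowest located minimum. Next comes enthalpy, with a barrier of 22.3 kcal/mol at ωB97M-V/def2-TZVP//B3LYP-D3(BJ)/def2-SVP in the gas phase, in enthalpy, above the reactant at its lowest located minimum. And free energy? The step has a barrier of 22.5 kcal/mol at ωB97M-V/def2-TZVP//B3LYP-D3(BJ)/def2-SVP in the gas phase, in free energy (harmonic, 1 atm), above the reactant at its lowest located minimum. Treat the low modes differently, and you find a barrier of 22.3 kcal/mol at ωB97M-V/def2-TZVP//B3LYP-D3(BJ)/def2-SVP in the gas phase, in free energy (low modes after Grimme, 1 atm), above the reactant at its lowest located minimum. Now change the standard state. The harmonic treatment brings a barrier of 22.5 kcal/mol at ωB97M-V/def2-TZVP//B3LYP-D3(BJ)/def2-SVP in the gas phase, in free energy (harmonic, 1 M), above the reactant at its lowest located minimum. The low-mode treatment brings a barrier of 22.3 kcal/mol at ωB97M-V/def2-TZVP//B3LYP-D3(BJ)/def2-SVP in the gas phase, in free energy (low modes after Grimme, 1 M), above the reactant at its lowest located minimum.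

What does the comparison look like at the level that produced the geometries? The barrier, counted from the reactant at its lowest located minimum, falls by 1.2 kcal/mol when free energy (harmonic, 1 atm) takes the place of electronic energy at B3LYP-D3(BJ)/def2-SVP in the gas phase. With the low modes treated differently, the barrier, counted from the reactant at its lowest located minimum, falls by 1.4 kcal/mol when free energy (low modes after Grimme, 1 atm) takes the place of electronic energy at B3LYP-D3(BJ)/def2-SVP in the gas phase.

Now keep the structures and swap the method. What does each level give? One set of structures, the saddle point and the minima on both sides as optimised at B3LYP-D3(BJ)/def2-SVP, gives a barrier in electronic energy above the reactant at its lowest located minimum in the gas phase of 19.6 kcal/mol at B3LYP-D3(BJ)/def2-SVP, 18.4 kcal/mol at B3LYP/6-31G(d), 26.3 kcal/mol at M06-2X/def2-TZVP, 23.6 kcal/mol at PBE0-D3(BJ)/def2-SVP and 23.7 kcal/mol at ωB97M-V/def2-TZVP. Set each one against the geometries' own level. For one, in electronic energy in the gas phase, the change from B3LYP-D3(BJ)/def2-SVP to B3LYP/6-31G(d)//B3LYP-D3(BJ)/def2-SVP lowers the barrier, counted from the reactant at its lowest located minimum, by 1.2 kcal/mol. For another, in electronic energy in the gas phase, the change from B3LYP-D3(BJ)/def2-SVP to PBE0-D3(BJ)/def2-SVP//B3LYP-D3(BJ)/def2-SVP raises the barrier, counted from the reactant at its lowest located minimum, by 4.0 kcal/mol. And for a third, in electronic energy in the gas phase, the change from B3LYP-D3(BJ)/def2-SVP to M06-2X/def2-TZVP//B3LYP-D3(BJ)/def2-SVP raises the barrier, counted from the reactant at its lowest located minimum, by 6.7 kcal/mol.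

Where does the step lead? The path shows a -25.2 kcal/mol reaction energy at ωB97M-V/def2-TZVP//B3LYP-D3(BJ)/def2-SVP in the gas phase, in electronic energy, between the minima at the two ends of the path. The calculation gives a -31.0 kcal/mol reaction energy at B3LYP-D3(BJ)/def2-SVP in the gas phase, in electronic energy, between the minima at the two ends of the path.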